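In the ylide `C/[N+:2]([CH2-:1])=[CH:7]/c1ccccc1`, N2 carries a methyl group and the formal positive charge, C1 is a methylene end with the formal negative charge, and C7 carries a phenyl group and one hydrogen and is double-bonded to N2. In the alkene `C1[CH:4]=[CH:8]1`, C4 and C8 each carry one hydrogen and share the double bond, and a methylene group bridges them to make a three-membered ring. The product is `C[N:2]1[CH2:1][C@H:8]2C[C@H:4]2[C@@H:7]1c1ccccc1`. As drawn, from left to right, this step is a 1,3-dipolar cycloaddition of an azomethine ylide to an alkene. Two new bonds join the partners: C7-C4 forms at the phenyl-bearing end of the ylide, and C1-C8 forms at its methylene end. The two double bonds at the reacting atoms are gone: C7-N2 drops to a single bond, and C4-C8 drops to a single bond. The formal charges are gone as well, and N2 in the neutral product is bonded to three carbons: the methyl carbon, C1 and C7. N2, C1, C8, C4 and C7 make up a five-membered ring that shares C4-C8 with the three-membered ring. C4, C7 and C8 are each drawn with a defined configuration. One set of geometries, optimised at B3LYP-D3(BJ)/def2-SVP, serves both levels; electronic energies in the gas phase are used throughout; each reaction energy is taken between the separate, relaxed molecules of the two sides. From B3LYP-D3(BJ)/def2-SVP to ωB97M-V/def2-TZVP this step's reaction energy goes from -89.5 kcal/mol to -96.7 kcal/mol, a shift of -7.2 kcal/mol. For this class (449 counted steps), the same change of level shifts the reaction energy by -6.9 kcal/mol in the median, by -8.5 kcal/mol to -5.0 kcal/mol in eight of ten; this step is among those counted and lies inside that span. Given a further step of the class, the reaction energy at ωB97M-V/def2-TZVP is estimated as the one at B3LYP-D3(BJ)/def2-SVP less 6.9 kcal/mol, with a margin of 1.9 kcal/mol, that span's farthest reach from its median; the margin is on the shift between the two levels alone, not on how accurate either level is. Worked on this step, -89.5 kcal/mol less 6.9 kcal/mol makes -96.4 kcal/mol; the calculation at ωB97M-V/def2-TZVP has -96.7 kcal/mol, 0.3 kcal/mol away, inside the margin.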